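Take the step as drawn, left side to right side: `CC(=O)[N-:8]/[N+:3](C)=[N:4]/C(F)(F)F.N#CC[C:7]#[CH:5]>>CC(=O)[N:8]1[N:3](C)[N:4](C(F)(F)F)[CH:5]=[C:7]1CC#N`. The step drawn here, read from left to right, is a 1,3-dipolar cycloaddition of an azimine to an alkyne.

Which bonds have to be made? Two of them, N4-C5 and N8-C7, and both are new on the product side. And which have to be broken? No pair of bonded atoms comes apart here; the other changes you can draw are changes of bond multiplicity. N3-N4, a double bond in the azimine, drops to a single bond. C5-C7, a triple bond in the alkyne, drops to a double bond.

Now look at the molecules, starting on the left, where you have two of them. One is the azimine, neutral overall, with a chain of three nitrogen atoms: N8, N3 and N4. N8, at one end, carries the formal negative charge and an acetyl group. N3, in the middle, carries the formal positive charge and a methyl group. N4, at the other end, carries a trifluoromethyl group. The other molecule is a terminal alkyne: C5 holds a hydrogen, and C7 holds a methylene group that bears a cyano group.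

What do you have on the right? One molecule, a five-membered ring of three nitrogen atoms and two carbon atoms, and neither formal charge appears in it. Which end met which? The hydrogen-bearing carbon is bonded to the nitrogen with the trifluoromethyl group, and the carbon with the cyanomethyl chain is bonded to the nitrogen with the acetyl group.

Reaction energies are differences between the separate, relaxed molecules of the two sides; the geometries come from B3LYP-D3(BJ)/def2-SVP and stay the same at both levels; all energies are electronic energies in the gas phase. This step's reaction energy reads -68.0 kcal/mol at M06-2X/def2-TZVP and -69.6 kcal/mol at ωB97M-V/def2-TZVP: the reaction energy shifts by -1.6 kcal/mol. Among the 413 steps counted for this class, shifts run from -3.7 kcal/mol to -1.8 kcal/mol in eight cases of ten, with a median of -2.8 kcal/mol; this step, one of those counted, lies over that span. As to a further step of the class, the estimate of the reaction energy at ωB97M-V/def2-TZVP is the value at M06-2X/def2-TZVP less 2.8 kcal/mol, allowing 1.0 kcal/mol, that span's farthest reach from its median; the margin is on the shift between the two levels alone, not on how accurate either level is. On this step: -68.0 kcal/mol less 2.8 kcal/mol gives -70.8 kcal/mol, against -69.6 kcal/mol at ωB97M-V/def2-TZVP; the difference, 1.2 kcal/mol, is outside the margin.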